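`C[C:8]([CH3:1])=[CH:4]/[C:6](C)=[N:3]/c1cccnc1`

The question is what the group on N3 does to the barrier in `C[C:8]([CH3:1])=[CH:4]/[C:6](C)=[N:3]/c1cccnc1>>C[C:8](=[CH2:1])/[CH:4]=[C:6](/C)[NH:3]c1cccnc1` and in its propyl counterpart `CCC/[N:3]=[C:6](\C)[CH:4]=[C:8](C)[CH3:1]>>CCC[NH:3]/[C:6](C)=[CH:4]\[C:8](C)=[CH2:1]`.

N3 carries a 3-pyridyl ring in one member and a propyl group in the other. In both members N3 is double-bonded to C6, C6 carries a methyl group and is joined to C4, and C4 is double-bonded to C8. C8 carries two methyl groups, and one of these is C1, which holds H1. The step moves H1 from C1 to N3: H1-N3 forms and H1-C1 breaks. C1-C8 and C4-C6 each rise to a double bond, while C8-C4 and C6-N3 each drop to a single bond. The varied group therefore stands directly on an atom that takes on a new bond.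

The forecaster reasoned that the electron-poor 3-pyridyl ring would take up density from N3 as its lone pair develops. It thought the ring would conjugate with the product too, while the propyl group would offer no such delocalization. The forecaster concluded that the 3-pyridyl member would have the lower barrier, and it guessed how wide the gap would be.

The level is ωB97M-V/def2-TZVP//B3LYP-D3(BJ)/def2-SVP in the gas phase, the energies are given in electronic energy and a barrier is counted from the reactant at its lowest located minimum, unless something else is named. The blind forecast that the 3-pyridyl member would have the lower barrier does not hold: the barrier in electronic energy above the reactant at its lowest located minimum at ωB97M-V/def2-TZVP//B3LYP-D3(BJ)/def2-SVP in the gas phase for the 3-pyridyl member, 29.1 kcal/mol, is higher than that for the propyl member, 27.6 kcal/mol. As for the amount, the blind forecast of 2.0 kcal/mol for the gap by which the 3-pyridyl member would lie below the other, both barriers taken in electronic energy above the reactant at its lowest located minimum at ωB97M-V/def2-TZVP//B3LYP-D3(BJ)/def2-SVP in the gas phase, came out 3.5 kcal/mol too large. In the calculation, the barrier in electronic energy above the reactant at its lowest located minimum at ωB97M-V/def2-TZVP//B3LYP-D3(BJ)/def2-SVP in the gas phase of the 3-pyridyl member lies 1.5 kcal/mol above that of the propyl member.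

Now the transition states of the two members. For these, by bond order is meant the Wiberg bond order in the IAO basis, by charge the IAO charge, at B3LYP-D3(BJ)/def2-SVP. The bond to ask about is H1-N3, on the atom that carries the changed group, and beside it H1-C1. At the transition state of the 3-pyridyl member, H1-C1 and H1-N3 are about equally far along, and H1-C1 and H1-N3 are about equally far along at the transition state of the propyl member. The transition state is central in both members. The two members are about the same in the mean share of their change in bond order that the two forming and breaking bonds have made, the charge on H1, the charge on C1 and the synchronicity, all at the transition state.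

What remains is the receiving atom itself, the one that bears the changed group. There, the charge on N3 at the transition state of the propyl member, -0.29 e, is more negative than that at the transition state of the 3-pyridyl member, -0.26 e.

The step ends at `[CH2:1]=[C:8](C)/[CH:4]=[C:6](/C)[NH:3]c1cccnc1` for the 3-pyridyl member and at `[CH2:1]=[C:8](C)/[CH:4]=[C:6](/C)[NH:3]CCC` for the propyl member, each with the former H1 now on N3. For the energy of the whole step, the reaction energy in electronic energy between the reactant and the product, each at its lowest located minimum at ωB97M-V/def2-TZVP//B3LYP-D3(BJ)/def2-SVP in the gas phase for the propyl member, 2.7 kcal/mol, is lower than that for the 3-pyridyl member, 5.5 kcal/mol.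

Last, taken at the level used for the geometries, the barrier in electronic energy above the reactant at its lowest located minimum at B3LYP-D3(BJ)/def2-SVP in the gas phase for the propyl member, 23.6 kcal/mol, is lower than that for the 3-pyridyl member, 25.1 kcal/mol.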